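Question: follow the step `CCC[CH-:3][S@@+:2](C)[C:8](C)(C)[CH3:5]>>CCC[CH2:3][S:2]C.C[C:8](C)=[CH2:5]` from its reactant end to its product end and state how high its barrier is.

H5-C3 has to form, and H5-C5 and C8-S2 have to break. In the reactant `CCC[CH-:3][S@@+:2](C)[C:8](C)(C)[CH3:5]`, C3 carries the formal negative charge, one hydrogen and a propyl chain, and it is bonded to S2. S2 carries the formal positive charge and is bonded to three carbons: C3, a methyl carbon and C8. C8 is bonded to S2, to two methyl groups and to C5, and C5 is a third methyl carbon on C8, with H5 as one of its three hydrogens. C3 and C5 have no bond to each other: the chain H5, C5, C8, S2, C3 links the five atoms that take part. Two products stand on the right: the sulfide `CCC[CH2:3][S:2]C`, in which C3 holds both S2 and the former H5, and the alkene `[CH2:5]=[C:8](C)C`, in which C5-C8 rises to a double bond. As drawn, from left to right, this step is an alpha',beta elimination of a free sulfonium ylide over five centres, the ylide carbon taking the beta hydrogen, giving an alkene and a sulfide.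

Three matters are open: where the transition state lies, how high it stands, and how the changing bonds relate to each other. Here by bond order is meant the Wiberg bond order in the IAO basis. Throughout, unless something else is named, barriers are counted from the minimum at the reactant end of the path and given in electronic energy, in the gas phase, at B3LYP-D3(BJ)/def2-SVP.

Look at H5 with its two carbons C3 and C5, and at C8-S2. 25% of the way along the stretch of the path in which the bonds change, the electronic energy at B3LYP-D3(BJ)/def2-SVP in the gas phase lies 6.5 kcal/mol above the minimum at the reactant end of the path; H5-C3 measures 2.15 Å (bond order 0.07), H5-C5 measures 1.12 Å (0.88), C8-S2 measures 2.20 Å (0.51).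

Where does the transition state lie? The transition state lies at 52% of the stretch of the path in which the bonds change.

How high does it stand? The calculation gives a barrier that comes to 8.7 kcal/mol in electronic energy above the minimum at the reactant end of the path at B3LYP-D3(BJ)/def2-SVP in the gas phase. Beside it stands a barrier that comes to 18.7 kcal/mol in electronic energy above the minimum at the reactant end of the path at ωB97M-V/def2-TZVP//B3LYP-D3(BJ)/def2-SVP in the gas phase.

How far have the three bonds come at the transition state? Early or late is judged here by the bond orders: on average the three forming and breaking bonds have come 30% of their way at the transition state (early under 40%, late over 60%), which makes it early; the place on the way, in per cent of the stretch, is a second measure.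

Do H5-C5 and H5-C3 change together or one after the other? Along the path H5-C5 and H5-C3 change together. The path has a single stage.

And how does C8-S2 stand against the two bonds to H5 at the transition state? At the transition state, H5-C3 is less advanced than C8-S2, and C8-S2 is further along than H5-C5 at the transition state.

Now look again at H5, with C3 and C5, and at C8-S2. 75% of the way along the stretch of the path in which the bonds change, the electronic energy at B3LYP-D3(BJ)/def2-SVP in the gas phase lies 12.4 kcal/mol below the minimum at the reactant end of the path; H5-C3 measures 1.12 Å (bond order 0.84), H5-C5 measures 1.82 Å (0.10), C8-S2 measures 2.52 Å (0.14).

At 75% of that stretch the path is not yet at its end: the energy there lies 26.5 kcal/mol above the minimum at the product end of the path. The step as drawn carries a reaction energy that comes to -38.9 kcal/mol in electronic energy between the minima at the two ends of the path at B3LYP-D3(BJ)/def2-SVP in the gas phase.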